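In `[H]/[N:2]=[C:1](\[NH2:8])[N:6](O)[C:4]#N` the carbon C1 carries three nitrogen atoms: the imine nitrogen N2, drawn with a double bond to C1, the amino nitrogen N8, and N6. N6 in turn bears a hydroxy group and the cyano carbon C4. The products are `O[N:6]=[C:1]=[NH:2]` and `N#[C:4][NH2:8]`, so the cyano group leaves N6 and ends on N8, and N8 leaves C1. Read as single events, N8-C4 forms, N6-C4 breaks and C1-N8 breaks. In the fragment that keeps C1, N6-C1 rises to a double bond, and C1 then holds two double bonds, one to N6 and one to N2. The whole step is `[H]/[N:2]=[C:1](\[NH2:8])[N:6](O)[C:4]#N>>O[N:6]=[C:1]=[NH:2].N#[C:4][NH2:8]`. At the saddle point the atoms C1, N6, C4 and N8 make up a four-membered ring of reacting atoms, around which the cyano carbon passes from one nitrogen to the other; N2 stands outside this ring, and with it the bond C1-N2.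

The saddle point and the minima on both sides of it were optimised at B3LYP-D3(BJ)/def2-SVP in the gas phase; each other level enters as a single point on these geometries. Two questions are open. How high is the barrier of this four-centre exchange? And by how much does the number differ when the level is changed? A convention is needed for the energies: barriers are counted from the minimum at the reactant end of the path; unless something else is named they are given in electronic energy, in the gas phase, at B3LYP-D3(BJ)/def2-SVP.

The shifts come before the barriers. The first change of level leaves out the dispersion term only: going from B3LYP-D3(BJ)/def2-SVP to B3LYP/def2-SVP//B3LYP-D3(BJ)/def2-SVP, in electronic energy in the gas phase, moves the barrier, counted from the minimum at the reactant end of the path, by 0.0 kcal/mol, which counts as about the same. The second change of level has its own result: going from B3LYP-D3(BJ)/def2-SVP to M06-2X/def2-TZVP//B3LYP-D3(BJ)/def2-SVP, in electronic energy in the gas phase, raises the barrier, counted from the minimum at the reactant end of the path, by 4.0 kcal/mol. For the third, going from B3LYP-D3(BJ)/def2-SVP to ωB97M-V/def2-TZVP//B3LYP-D3(BJ)/def2-SVP, in electronic energy in the gas phase, raises the barrier, counted from the minimum at the reactant end of the path, by 3.3 kcal/mol.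

The barriers themselves are taken in the same order of levels: with the saddle point and the minima on both sides kept as optimised at B3LYP-D3(BJ)/def2-SVP, the barrier in electronic energy above the minimum at the reactant end of the path in the gas phase comes to 67.6 kcal/mol at B3LYP-D3(BJ)/def2-SVP, 67.6 kcal/mol at B3LYP/def2-SVP, 71.6 kcal/mol at M06-2X/def2-TZVP and 70.9 kcal/mol at ωB97M-V/def2-TZVP.

What remains is the energy between the two ends of the path, again level by level. At the geometry's own level the calculation finds a reaction energy in electronic energy between the minima at the two ends of the path at B3LYP-D3(BJ)/def2-SVP in the gas phase that comes to 17.6 kcal/mol. With the dispersion term left out, the same path has a reaction energy in electronic energy between the minima at the two ends of the path at B3LYP/def2-SVP//B3LYP-D3(BJ)/def2-SVP in the gas phase that comes to 15.9 kcal/mol. Next comes a reaction energy in electronic energy between the minima at the two ends of the path at M06-2X/def2-TZVP//B3LYP-D3(BJ)/def2-SVP in the gas phase that comes to 17.1 kcal/mol. The series closes with a reaction energy in electronic energy between the minima at the two ends of the path at ωB97M-V/def2-TZVP//B3LYP-D3(BJ)/def2-SVP in the gas phase that comes to 17.3 kcal/mol.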